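`[BH3-:9][NH3+:1].FC(F)(F)[C:5](c1ccc(Br)cc1)=[O:2]`

In the left-hand partner, boron B9 carries three hydrogens, H9 among them, and is bonded to nitrogen N1, which carries three hydrogens of its own, H1 among them; as drawn, B9 has a formal negative charge and N1 a formal positive one. In the other partner, carbon C5 is double-bonded to oxygen O2 and bears two further groups, a trifluoromethyl group and a para-bromophenyl ring. Neither C5 nor O2 carries a hydrogen on this side. The step is drawn as `[BH3-:9][NH3+:1].FC(F)(F)[C:5](c1ccc(Br)cc1)=[O:2]>>[BH2:9][NH2:1].FC(F)(F)[C@H:5](c1ccc(Br)cc1)[OH:2]`. The step drawn here, read from left to right, is a transfer of two hydrogens from an amine borane to a carbonyl group.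

Reading the two sides against each other, H9 leaves B9 and ends on C5, while H1 leaves N1 and ends on O2. Two bonds form, H1-O2 and H9-C5, and two break, H1-N1 and B9-H9. The two hydrogens come from neighbouring atoms, B9 and N1, and land on neighbouring atoms, C5 and O2. C5-O2 drops to a single bond. On the right-hand side, C5 holds four different substituents: the former H9, the hydroxyl oxygen O2, the trifluoromethyl group and the ring. B9 and N1 stand there with two hydrogens each and with no formal charges. The bromine and the three fluorines sit on none of the bonds that change. What the drawing leaves open is the course of these changes.

What follows is electronic energy at B3LYP-D3(BJ)/def2-SVP in the gas phase wherever nothing else is named, with each barrier counted from the complex of the two partners. The bond orders are of Wiberg's kind, in the IAO basis. The atoms to watch along the path are H1, between N1 and O2, and H9, between B9 and C5. In the calculation, at 26% of the stretch of the path in which the bonds change the electronic energy at B3LYP-D3(BJ)/def2-SVP in the gas phase is 6.1 kcal/mol above the complex of the two partners, with H1-O2 at 1.62 Å (bond order 0.13), H9-C5 at 1.72 Å (0.17), H1-N1 at 1.05 Å (0.77), B9-H9 at 1.26 Å (0.76).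

Where does the transition state lie? The transition state comes at 43% of the stretch of the path in which the bonds change. How high does it stand? The calculation finds there a barrier in electronic energy above the complex of the two partners at B3LYP-D3(BJ)/def2-SVP in the gas phase that comes to 7.6 kcal/mol, beside a barrier in electronic energy above the complex of the two partners at ωB97M-V/def2-TZVP//B3LYP-D3(BJ)/def2-SVP in the gas phase that comes to 10.4 kcal/mol. How far have the bond changes come at that saddle point? Judged by how far the bond changes have come at the transition state, 34% on average (under 40% early, over 60% late), the transition state is early; the per cent of the stretch says where it lies on the way, which is another measure. Which of the bonds at H9 and H1 have moved further there? At the transition state, B9-H9 is further along than H1-N1, and H9-C5 is further along than H1-N1 at the transition state. Do the two bonds at H1 change together, or one after the other? Along the path H1-O2 and H1-N1 change together. The path runs in one stage.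

H1 and H9 are the atoms to look at once more. Then, at 76% of the stretch of the path in which the bonds change the electronic energy at B3LYP-D3(BJ)/def2-SVP in the gas phase is 9.0 kcal/mol below the complex of the two partners, with H1-O2 at 0.99 Å (bond order 0.74), H9-C5 at 1.12 Å (0.80), H1-N1 at 1.72 Å (0.13), B9-H9 at 1.69 Å (0.12). The point at 76% of that stretch is not the path's end: its energy stands 11.5 kcal/mol above the minimum at the product end of the path. The calculation gives a reaction energy in electronic energy between the minima at the two ends of the path at B3LYP-D3(BJ)/def2-SVP in the gas phase that comes to -20.5 kcal/mol.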